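`CO/[CH:1]=[CH:7]/[CH:6]=[CH2:5].CCOC(=O)[C:8]#[C:3]C(F)(F)F`

Bonds to make: C5-C3 and C1-C8, in `CO/[CH:1]=[CH:7]/[CH:6]=[CH2:5].CCOC(=O)[C:8]#[C:3]C(F)(F)F>>CCOC(=O)[C:8]1=[C:3](C(F)(F)F)[CH2:5][CH:6]=[CH:7][C@@H:1]1OC`. No bond breaks outright. C5-C6 and C7-C1 each drop to a single bond, C6-C7 rises to a double bond, and C3-C8 goes from triple to double. In the drawn product C1 carries the methoxy group, C8 the ester group and C3 the trifluoromethyl group, and the ring holds six atoms.

The step drawn here, read from left to right, is a Diels-Alder reaction with an alkyne as the dienophile. Turning an acyl group about its bond to the alkyne carbon can give more than one saddle point, and only one of them is given here, so its barrier is not shown to be the lowest; in a check of twelve reactions of ester and ketone alkynes (b3lyp-d3bj with def2-svp, three starts each, one group turned) two or three were found, the next about as high as the lowest on ten.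

What do I want from this step? How high is its saddle point, and what exactly does "how high" count? Which kind of energy am I quoting, and from which starting point? Does "the barrier" stay one number once those choices are spelled out?

Unless something else is named, an energy here is an electronic energy at ωB97M-V/def2-TZVP on geometries from B3LYP-D3(BJ)/def2-SVP in the gas phase and a barrier is counted from the separated molecules. The calculation gives the step a barrier of 10.1 kcal/mol at ωB97M-V/def2-TZVP//B3LYP-D3(BJ)/def2-SVP in the gas phase, in electronic energy, above the separated molecules.

Now the kinds of energy, one at a time, with the separated molecules kept as the zero. Zero-point energy is the vibrational energy a molecule keeps even in its lowest vibrational state. With that term included, the step has a barrier of 11.5 kcal/mol at ωB97M-V/def2-TZVP//B3LYP-D3(BJ)/def2-SVP in the gas phase, in electronic energy with zero-point energy, above the separated molecules. Enthalpy comes next, and the step carries a barrier of 10.9 kcal/mol at ωB97M-V/def2-TZVP//B3LYP-D3(BJ)/def2-SVP in the gas phase, in enthalpy, above the separated molecules. Free energy is the next kind, and its harmonic form gives a barrier of 25.9 kcal/mol at ωB97M-V/def2-TZVP//B3LYP-D3(BJ)/def2-SVP in the gas phase, in free energy (harmonic, 1 atm), above the separated molecules. Treating the low modes after Grimme brings a barrier of 26.3 kcal/mol at ωB97M-V/def2-TZVP//B3LYP-D3(BJ)/def2-SVP in the gas phase, in free energy (low modes after Grimme, 1 atm), above the separated molecules. That leaves the standard state. Switching it, the harmonic form shows a barrier of 24.0 kcal/mol at ωB97M-V/def2-TZVP//B3LYP-D3(BJ)/def2-SVP in the gas phase, in free energy (harmonic, 1 M), above the separated molecules. The form with Grimme's low modes shows a barrier of 24.5 kcal/mol at ωB97M-V/def2-TZVP//B3LYP-D3(BJ)/def2-SVP in the gas phase, in free energy (low modes after Grimme, 1 M), above the separated molecules.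

So far every count has started from the separated molecules. Where else can it start? The calculation also has a barrier of 14.5 kcal/mol at ωB97M-V/def2-TZVP//B3LYP-D3(BJ)/def2-SVP in the gas phase, in electronic energy, above the complex of the two partners. Enthalpy from the same complex comes to a barrier of 14.0 kcal/mol at ωB97M-V/def2-TZVP//B3LYP-D3(BJ)/def2-SVP in the gas phase, in enthalpy, above the complex of the two partners. Free energy from there stands at a barrier of 16.9 kcal/mol at ωB97M-V/def2-TZVP//B3LYP-D3(BJ)/def2-SVP in the gas phase, in free energy (low modes after Grimme, 1 M), above the complex of the two partners.

Where does the step lead? The calculation finds a -61.1 kcal/mol reaction energy at B3LYP-D3(BJ)/def2-SVP in the gas phase, in electronic energy, between the minima at the two ends of the path. The step ends on a -64.0 kcal/mol reaction energy at ωB97M-V/def2-TZVP//B3LYP-D3(BJ)/def2-SVP in the gas phase, in electronic energy, between the minima at the two ends of the path.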